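What bonds have to be made and broken in `[N-:8]=[N+:6]=[O:2].CC(=O)O[CH:4]=[C:5](C)C>>CC(=O)O[C@@H:4]1[N:8]=[N:6][O:2][C:5]1(C)C`, and how high is the barrier of this step?

Two new bonds are needed, O2-C5 and N8-C4, while O2-N6 drops to a single bond and C5-C4 drops to a single bond. As drawn, from left to right, this step is a 1,3-dipolar cycloaddition of nitrous oxide to an alkene. Nitrous oxide, `[N-:8]=[N+:6]=[O:2]`, is a chain of three atoms, N8, N6 and O2, joined by two drawn double bonds. N8 carries the formal negative charge, N6 carries the formal positive charge, and O2 is the uncharged end of the chain. The alkene `CC(=O)O[CH:4]=[C:5](C)C` has its double bond between C4 and C5. C4 bears one hydrogen and the single-bonded oxygen of an acetate ester group, and C5 bears two methyl groups. What is new in the product `CC(=O)O[C@@H:4]1[N:8]=[N:6][O:2][C:5]1(C)C` is a five-membered ring that holds C4, N8, N6, O2 and C5. The formal charges are gone, C5 now bears O2 beside its two methyl groups, and C4, drawn as a stereocentre, now bears N8 beside its hydrogen and ester oxygen.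

Both barriers are electronic energies in the gas phase, counted from the separated molecules, on geometries from B3LYP-D3(BJ)/def2-SVP. This step's barrier is 30.5 kcal/mol at B3LYP/def2-SVP and 24.8 kcal/mol at B3LYP-D3(BJ)/def2-SVP: it moves by -5.7 kcal/mol. The 79 steps of its class computed alike show -5.7 kcal/mol in the median for that change, eight of ten between -6.5 kcal/mol and -4.7 kcal/mol: this step lies inside that span. Add the class's median to a barrier at B3LYP/def2-SVP: in eight of ten or more of these steps the sum lay within 1.0 kcal/mol of the barrier at B3LYP-D3(BJ)/def2-SVP; on a next step of the class allow for as much. This step itself: 30.5 kcal/mol at B3LYP/def2-SVP against 24.8 kcal/mol at B3LYP-D3(BJ)/def2-SVP, 5.7 kcal/mol apart; with the median added 24.8 kcal/mol, 0.0 kcal/mol apart: within the allowance. This step belongs to the 79 steps counted.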